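`CO[C:3]1=[N:9][C@H:8](c2ccc(F)cc2)[CH2:7]1>>CO[C:3](/[N:9]=[CH:8]/c1ccc(F)cc1)=[CH2:7]`

`CO[C:3]1=[N:9][C@H:8](C2OCCO2)[CH2:7]1>>CO[C:3](/[N:9]=[CH:8]/C1OCCO1)=[CH2:7]`

One class holds both reactions shown: taken from left to right as drawn, either one is a four-electron ring opening of a 1-azetine.

The 4-fluorophenyl member and the 1,3-dioxolan-2-yl member share the same reacting skeleton and differ in one group. On the left-hand side of each stands a four-membered ring of C3, N9, C8 and C7, with a double bond between C3 and N9 and a methoxy group on C3. On the right-hand side of each stands an open chain: a methylene end at C7, then C3 with its methoxy group, then N9, then C8.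

The changes are the same in both members. C7-C8 breaks, and C7 and C8 become the two ends of the chain. C7-C3 rises to a double bond. N9-C8 rises to a double bond. C3-N9 drops to a single bond.

The changed group is the one on C8: a benzene ring bearing fluorine in the 4-fluorophenyl member, a five-membered ring with two oxygens in the 1,3-dioxolan-2-yl member. On the left-hand side it sits directly on C8, one end of the bond that breaks. On the right-hand side it sits on that same carbon, now the end of the double bond to N9. The fluorine stands across the benzene ring from the carbon bonded to C8. The two oxygens of the five-membered ring are both bonded to the carbon attached to C8.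

One definition serves both members: right-hand side less left-hand side, taken between the reactant and the product, each at its lowest located minimum; a difference of 1.0 kcal/mol or less is too close to call; above that, the lower reaction energy is the more negative or less positive one; structures are not part of the comparison: reactants and products are those optimised at B3LYP-D3(BJ)/def2-SVP for both levels; the reaction energies compared are electronic ones, for the gas phase.

At B3LYP/def2-SVP the 4-fluorophenyl member shows a reaction energy of -6.9 kcal/mol, the 1,3-dioxolan-2-yl member one of 4.0 kcal/mol; the difference comes to 10.9 kcal/mol, and the lower value belongs to the 4-fluorophenyl member.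

The 4-fluorophenyl member has a reaction energy of -6.3 kcal/mol at B3LYP-D3(BJ)/def2-SVP, the 1,3-dioxolan-2-yl member one of 4.5 kcal/mol: the 4-fluorophenyl member is lower in reaction energy by 10.8 kcal/mol.

The difference, the 1,3-dioxolan-2-yl member's reaction energy less the 4-fluorophenyl member's, is itself a reaction energy: that of a formal exchange, the 1,3-dioxolan-2-yl member's reaction run forwards and the 4-fluorophenyl member's run backwards.

Between B3LYP/def2-SVP and B3LYP-D3(BJ)/def2-SVP the shifts in reaction energy are +0.6 kcal/mol for the 4-fluorophenyl member, +0.5 kcal/mol for the 1,3-dioxolan-2-yl member: the difference goes from +10.9 kcal/mol to +10.8 kcal/mol, a change of 0.1 kcal/mol.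

Within the class (399 counted pairs from 336 reactions), the median shift of a reaction energy is 1.0 kcal/mol in size, the median change of a difference 0.3 kcal/mol; eight in ten differences change by 0.7 kcal/mol or less; 312 pairs can be ranked at B3LYP/def2-SVP, and at B3LYP-D3(BJ)/def2-SVP the ranking is unchanged in 297, reversed in 1 and lost, as too close, in 14; that count includes this pair.

Given a further pair from this class, no correction is applied: the difference at B3LYP/def2-SVP is taken over at B3LYP-D3(BJ)/def2-SVP, and eight times out of ten that misses by 0.7 kcal/mol or less; of the 312 ranked pairs the ranking survives in 297; the 0.3 kcal/mol of a difference compares with 1.0 kcal/mol for a reaction energy on its own: at least double; the counts compare one setting with the other and give no verdict on either level.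

For this pair the rule is off by 0.1 kcal/mol, a miss within the 0.7 kcal/mol that covers eight pairs in ten; the 4-fluorophenyl member stays the lower member, at B3LYP/def2-SVP and at B3LYP-D3(BJ)/def2-SVP.

How often such an estimate holds was counted on some computed cases of the class; for further cases it may hold less often.

The reaction energies are better taken from ωB97M-V/def2-TZVP, which on the same geometries gives +0.7 kcal/mol for the 4-fluorophenyl member and +9.1 kcal/mol for the 1,3-dioxolan-2-yl member.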